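Let us begin with what the forecaster could see, and what not. It saw the two drawn structures, `C[C@@H](CON)NN` and `C[C@H](CNN)ON`, the list of bonds that change, and the question. It saw no number of the calculation. You can read the same things from the labelled reaction, `C[C@H:3]([NH:6]N)[CH2:4][O:8]N>>C[C@@H:3]([O:8]N)[CH2:4][NH:6]N`. C3 carries the methyl group and the hydrazino nitrogen N6. Its neighbour C4 is a methylene carbon that carries the aminooxy oxygen O8. In the product the two groups have changed places. C4-N6 forms and C3-O8 forms; C4-O8 breaks and C3-N6 breaks. The reacting atoms C3, C4, N6 and O8 make a ring of four atoms at the transition state.

How did the forecaster get from there to a barrier? The forecaster reasoned that two groups swapping places across a single bond in one motion would be a shift that simple orbital arguments forbid. It thought the lone pairs on N6 and O8 could not rescue the process, because it mistakenly supposed that both migrating atoms would have to bond to carbon faces already engaged; in fact the drawn inversion at C3 puts O8 on the face opposite the departing N6. The forecaster assumed that the outer amino groups would be spectators, and that they would open no other channel. A very costly climb was therefore expected.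

And the place of the saddle point? The forecaster argued that reactant and product should differ little in energy, since each carbon would keep one heteroatom group. It concluded that the transition state should lie in the middle of the path. For the two forming bonds the forecaster expected lengths beyond a single bond yet inside a mere contact. It thought the partial bond to oxygen should be the shorter one, because it judged oxygen to be the smaller atom.

Now to the optimised geometry, starting with the nitrogen side. The saddle point has C4-N6 measuring 1.68 Å at the transition state, on the way to C4-N6 measuring 1.45 Å at the product end of the path. On this length, the blind forecast of 2.05 Å for C4-N6 at the transition state came out 0.37 Å too long. What about the oxygen? Its new contact is C3-O8 measuring 2.34 Å, and its old one is C4-O8 measuring 2.18 Å. The forecast of 1.98 Å for C3-O8 came out 0.36 Å too short.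

How far has each bond come? A convention is needed here: bond orders are Wiberg bond orders in the IAO basis and charges are IAO charges, at B3LYP-D3(BJ)/def2-SVP. On the forming side, C4-N6 has covered 64% of the way to its product bond order at the transition state, while C3-O8 has covered 13% of the way to its product bond order. On the breaking side, C4-O8 has covered 82% of the way to its product bond order, and C3-N6 has covered 39% of the way to its product bond order. The oxygen atom carries -0.33 e on O8 at the reactant end of the path and -0.66 e on O8 at the transition state. Over the whole set, on average the four forming and breaking bonds stand at 49% of their change in bond order. As to where that puts the saddle point, the blind forecast that the transition state would be central holds: the saddle point is central.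

That leaves the energies, and you need their convention too: what follows is electronic energy at ωB97M-V/def2-TZVP on geometries from B3LYP-D3(BJ)/def2-SVP in the gas phase wherever nothing else is named, with each barrier counted from the minimum at the reactant end of the path. The two ends of the path are separated by a reaction energy of -1.8 kcal/mol in electronic energy between the minima at the two ends of the path at ωB97M-V/def2-TZVP//B3LYP-D3(BJ)/def2-SVP in the gas phase. How high is the climb between them? The calculation gives an 85.1 kcal/mol barrier in electronic energy above the minimum at the reactant end of the path at ωB97M-V/def2-TZVP//B3LYP-D3(BJ)/def2-SVP in the gas phase. Against that number, the blind forecast of 60.0 kcal/mol for the barrier in electronic energy above the minimum at the reactant end of the path at ωB97M-V/def2-TZVP//B3LYP-D3(BJ)/def2-SVP in the gas phase came out 25.1 kcal/mol too low.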